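Which way round do these two molecules join, and how high is the barrier each way?

Let us take it slowly, beginning with what the drawings show. In `C=C/[CH:2]=[N+:3](/C)[O-:6]`, C2 carries a vinyl group and a hydrogen and is double-bonded to N3. N3 carries a methyl group and a positive charge, and it is joined to O6, which bears the negative charge. In `C[C:8](C)=[CH2:4]`, the two ends of the double bond differ plainly: C4 is a bare methylene, while C8 carries two methyl groups.

C2 and O6 are the two ends that must each find a partner, and there are two ways to share out C4 and C8. Two bonds form on each path. On the path called substituted carbon at carbon, C2-C8 and O6-C4 form, giving `C=C[C@H:2]1[N:3](C)[O:6][CH2:4][C:8]1(C)C`. On the path called substituted carbon at oxygen, C2-C4 and O6-C8 form, giving `C=C[C@H:2]1[CH2:4][C:8](C)(C)[O:6][N:3]1C`. Each product holds a five-membered ring, and on both paths C2-N3 and C4-C8 drop to single bonds.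

What could one say from the structures alone? The forecaster reasoned that the two methyl groups would make the alkene electron-rich. It reasoned that the filled orbital of the alkene would have its large coefficient on C4 and that the empty orbital of the other partner would have its large coefficient on C2. The forecaster argued that pairing C2 with C4 would leave O6 to bond to C8. Bringing the vinyl-bearing C2 onto C8 would also put two heavily substituted centres side by side, while the small oxygen end would tolerate the two methyl groups. The forecaster expected that the substituted carbon at oxygen path would have the lower barrier, and it guessed a definite size for the gap.

For the energies, the level is ωB97M-V/def2-TZVP//B3LYP-D3(BJ)/def2-SVP in the gas phase, the energies are given in electronic energy and a barrier is counted from the separated molecules, unless something else is named. On the order of the two barriers, the blind forecast that the substituted carbon at oxygen path would have the lower barrier holds: the barrier in electronic energy above the separated molecules at ωB97M-V/def2-TZVP//B3LYP-D3(BJ)/def2-SVP in the gas phase on the substituted carbon at oxygen path, 15.8 kcal/mol, is lower than that on the substituted carbon at carbon path, 21.6 kcal/mol. The blind forecast of 4.0 kcal/mol for the gap by which the substituted carbon at oxygen path would lie below the other, both barriers taken in electronic energy above the separated molecules at ωB97M-V/def2-TZVP//B3LYP-D3(BJ)/def2-SVP in the gas phase, came out 1.8 kcal/mol too small, which counts as a hit.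

Now follow each path to its saddle point, where the reacting atoms form a ring of five atoms. Begin with the two new bonds. One saddle point shows lengths of 2.23 Å for C2-C8 and 1.97 Å for O6-C4 at the transition state of the substituted carbon at carbon path, and its rival shows lengths of 2.16 Å for C2-C4 and 2.09 Å for O6-C8 at the transition state of the substituted carbon at oxygen path. Lengths need a companion, the bond order, and the bond orders are of Wiberg's kind, in the IAO basis, at B3LYP-D3(BJ)/def2-SVP. In that measure, C2-C8 stands at 41% of its change in bond order at the transition state of the substituted carbon at carbon path, and O6-C4 stands at 46% of its change in bond order. On the other path, C2-C4 stands at 43% of its change in bond order at the transition state of the substituted carbon at oxygen path, and O6-C8 stands at 38% of its change in bond order. At the transition state of the substituted carbon at oxygen path, C2-C4 and O6-C8 are about equally far along. For the place of the saddle point along each path, the transition state is central in both paths.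

Now set the two barriers side by side: the barrier in electronic energy above the separated molecules at ωB97M-V/def2-TZVP//B3LYP-D3(BJ)/def2-SVP in the gas phase of the substituted carbon at oxygen path lies 5.8 kcal/mol below that of the substituted carbon at carbon path. The substituted carbon at oxygen path is favoured over the substituted carbon at carbon path, of the paths computed.

Turning to the far ends of the two paths, the reaction energy in electronic energy between the separate, relaxed molecules of the two sides at ωB97M-V/def2-TZVP//B3LYP-D3(BJ)/def2-SVP in the gas phase on the substituted carbon at carbon path, -27.0 kcal/mol, is higher than that on the substituted carbon at oxygen path, -33.0 kcal/mol. For the method behind the geometries, the barrier in electronic energy above the separated molecules at B3LYP-D3(BJ)/def2-SVP in the gas phase on the substituted carbon at carbon path, 16.9 kcal/mol, is higher than that on the substituted carbon at oxygen path, 11.7 kcal/mol.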